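The reaction to be followed is `[CH2:4]=[N+:1]=[N-:8].COC[C:5]1=[CH:7]CCCC1>>COC[C@:5]12CCCC[C@H:7]1[N:8]=[N:1][CH2:4]2`. Start with what sits on the reacting atoms. In the ring partner `COC[C:5]1=[CH:7]CCCC1`, the double bond joins C5 and C7. C5 bears a methoxymethyl group and one ring methylene, so it carries no hydrogen; C7 bears one hydrogen and the other ring methylene. The ring holds six carbon atoms. In the partner `[CH2:4]=[N+:1]=[N-:8]`, C4 is a methylene end, double-bonded to N1, and N1 is double-bonded to the terminal atom N8; N1 carries the formal positive charge and N8 the formal negative one.

The step drawn here, read from left to right, is a 1,3-dipolar cycloaddition of a diazo compound to an alkene.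

The drawing fixes the bookkeeping. C4-C5 forms, and N8-C7 forms. C5-C7 drops to a single bond, and C4-N1 drops to a single bond. The atoms C4, C5, C7, N8 and N1 thereby close a new ring of five atoms, which shares C5 and C7 with the six-membered ring. In `COC[C@:5]12CCCC[C@H:7]1[N:8]=[N:1][CH2:4]2`, C5 keeps the methoxymethyl group at the ring fusion, C7 keeps its hydrogen, N8 and N1 are joined by a double bond, and C4 is a methylene between N1 and C5.

The drawing leaves open how the energy runs along the path and where the transition state lies. Throughout, energies are given in electronic energy at B3LYP-D3(BJ)/def2-SVP in the gas phase and a barrier is counted from the complex of the two partners, unless something else is named. In the same way, by bond order is meant the Wiberg bond order in the IAO basis, by charge the IAO charge.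

What are the distances C4-C5 and N8-C7 on the climb, and what is the energy there? At 24% of the stretch of the path in which the bonds change, the electronic energy at B3LYP-D3(BJ)/def2-SVP in the gas phase is 18.9 kcal/mol above the complex of the two partners, with C4-C5 at 2.38 Å (bond order 0.18), N8-C7 at 2.41 Å (0.16).

Where does the transition state lie? The transition state lies at 38% of the stretch of the path in which the bonds change.

How high does it stand? The calculation gives a 21.4 kcal/mol barrier above the complex of the two partners, in electronic energy at B3LYP-D3(BJ)/def2-SVP in the gas phase. Beside it stands a 24.2 kcal/mol barrier above the complex of the two partners, in electronic energy at ωB97M-V/def2-TZVP//B3LYP-D3(BJ)/def2-SVP in the gas phase.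

How far have the bond changes come at that saddle point? Judged by how far the bond changes have come at the transition state, 35% on average (under 40% early, over 60% late), the transition state is early; the per cent of the stretch says where it lies on the way, which is another measure. The path has a single stage.

The bonds to watch further on remain C4-C5 and N8-C7. At 77% of the stretch of the path in which the bonds change, the electronic energy at B3LYP-D3(BJ)/def2-SVP in the gas phase is 1.3 kcal/mol above the complex of the two partners, with C4-C5 at 1.75 Å (bond order 0.86), N8-C7 at 1.92 Å (0.74). At 77% of that stretch the path is not yet at its end: the energy there lies 28.3 kcal/mol above the minimum at the product end of the path. The step has a -27.0 kcal/mol reaction energy between the minima at the two ends of the path, in electronic energy at B3LYP-D3(BJ)/def2-SVP in the gas phase.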